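In `C[N-:5][N+:4]#[C:6]c1ccccc1` a methyl group sits on N5 and a phenyl ring on C6, with N4 between these two atoms. N5 carries the formal negative charge and N4 the formal positive charge. In `CC(=O)[C:8]#[CH:9]` an acetyl group sits on C8, and C9, the other end of the triple bond, carries one hydrogen.

The product as drawn is `CC(=O)[c:8]1[n:5](C)[n:4][c:6](-c2ccccc2)[cH:9]1`. It holds a five-membered ring. Two new bonds close that ring: C6-C9 forms and N5-C8 forms. So the carbon with the phenyl ring ends up joined to the carbon with the hydrogen, and the acetyl group stands next to the nitrogen with the methyl group. C6-N4 and C9-C8 are drawn as triple bonds in the reactants and as ring bonds in the product.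

The step drawn here, read from left to right, is a 1,3-dipolar cycloaddition of a nitrile imine to an alkyne.

Where do the structures of the path come from? The saddle point and the minima on both sides were optimised at B3LYP-D3(BJ)/def2-SVP, and each other level below is a single point on those structures.

How high is the saddle point, and what energy separates the two ends of the path? Unless something else is named, an energy here is an electronic energy at B3LYP-D3(BJ)/def2-SVP in the gas phase and a barrier is counted from the complex of the two partners. The climb to the saddle point comes out as a 3.9 kcal/mol barrier at B3LYP-D3(BJ)/def2-SVP in the gas phase, in electronic energy, above the complex of the two partners. For the step as a whole, the calculation has a reaction energy of -111.5 kcal/mol at B3LYP-D3(BJ)/def2-SVP in the gas phase, in electronic energy, between the minima at the two ends of the path.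

What does B3LYP/def2-SVP, which carries no dispersion term, give on those structures? The climb here comes out as a 5.9 kcal/mol barrier at B3LYP/def2-SVP//B3LYP-D3(BJ)/def2-SVP in the gas phase, in electronic energy, above the complex of the two partners. The step as a whole carries a reaction energy of -109.3 kcal/mol at B3LYP/def2-SVP//B3LYP-D3(BJ)/def2-SVP in the gas phase, in electronic energy, between the minima at the two ends of the path. At B3LYP-D3(BJ)/def2-SVP, in electronic energy, the D3(BJ) dispersion term lowers the barrier, counted from the complex of the two partners, by 2.0 kcal/mol.

What remains is PBE0-D3(BJ)/def2-TZVP, again on the same structures: what does it give for the saddle point and for the step? The climb is computed as a 3.4 kcal/mol barrier at PBE0-D3(BJ)/def2-TZVP//B3LYP-D3(BJ)/def2-SVP in the gas phase, in electronic energy, above the complex of the two partners. For the step as a whole there stands a reaction energy of -116.9 kcal/mol at PBE0-D3(BJ)/def2-TZVP//B3LYP-D3(BJ)/def2-SVP in the gas phase, in electronic energy, between the minima at the two ends of the path. In electronic energy in the gas phase, the change from B3LYP-D3(BJ)/def2-SVP to PBE0-D3(BJ)/def2-TZVP//B3LYP-D3(BJ)/def2-SVP moves the barrier, counted from the complex of the two partners, by 0.5 kcal/mol: the two values count as about the same. Outside that comparison, ωB97M-V/def2-TZVP, which benchmarks usually find more accurate, gives this step a reaction energy of -114.4 kcal/mol on the same geometries.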